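Reactant end of the path, before any bond has started to change. The whole step as drawn, to keep in front of me: `C1CO[B:6]([CH2:2][CH:1]=[CH2:3])O1.FC[CH:4]=[O:7]>>FC[C@@H:4]([CH2:3][CH:1]=[CH2:2])[O:7][B:6]1OCCO1`. The step drawn here, read from left to right, is an allylboration of an aldehyde.

Left partner, `[CH2:3]=[CH:1][CH2:2][B:6]1OCCO1`: boron B6 sits in a five-membered ring with two oxygens and two methylene carbons, and its third substituent is an allyl group. Reading the chain outward from boron, B6 is bonded to the methylene carbon C2, C2 is bonded to C1, which carries one hydrogen, and C1 is double-bonded to C3, a methylene end. Apart from boron on C2, the allyl carbons carry hydrogen and nothing else. Right partner, `[O:7]=[CH:4]CF`: the aldehyde carbon C4 is double-bonded to O7 and carries one hydrogen and a fluoromethyl group. The fluorine therefore stands on the carbon next to C4, outside the set of reacting atoms. No formal charge is drawn on any atom on either side.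

Now the bonds, reading left to right. C3-C4 is a new bond, joining the allyl end that carries no boron to the aldehyde carbon. B6-O7 is the other new bond, tying boron to the aldehyde oxygen. C2-B6 breaks, so the allyl group leaves boron. Three further bonds change order: O7-C4 drops to a single bond, C3-C1 drops to a single bond, and C1-C2 rises to a double bond. The allyl group thus changes its point of attachment: bound through C2 on the left, through C3 on the right. All six changes belong to the same step, and no intermediate is drawn between the two sides. At the saddle point the reacting atoms C1, C2, C3, C4, O7 and B6 form a ring of six atoms, a chair.

The product is `[CH2:2]=[CH:1][CH2:3][C@H:4](CF)[O:7][B:6]1OCCO1`. C4 is now a stereocentre bearing hydrogen, the fluoromethyl group, O7 and C3, and C3 carries the vinyl group made of C1 and C2. Boron has three bonds on both sides: C2 and two ring oxygens on the left, three oxygens on the right. Its five-membered ring comes through unchanged.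

Counted from the complex of the two partners, the energies are electronic, at B3LYP-D3(BJ)/def2-SVP in the gas phase; how far a bond has come is measured by the share made of its change in Wiberg bond order from end to end of the path. The step has a barrier of 8.0 kcal/mol and a reaction energy of -37.6 kcal/mol. The saddle point in numbers: C3-C4 2.37 Å (bond order 0.24), B6-O7 1.61 Å (bond order 0.61) and C2-B6 1.68 Å (bond order 0.75). The 67 steps of its class, computed alike, have a median of 38% for how far the three forming and breaking bonds have come at the saddle point, and eight of ten lie between 29% and 45%; here it is 33% on the mean: this step lies inside that span. These steps split at their median reaction energy, -36.4 kcal/mol: the more downhill half has its saddle points at a median of 34%, the other half at 43%: in this class the bonds have come less far at the saddle points of the more downhill steps; this step is of the more downhill half. Its class beside two others computed alike, in the order of their median reaction energies; each gives that median and the median of how far the bonds have come at the saddle points: this step's class, 67 steps: -36.4 kcal/mol, 38%; a transfer of two hydrogens from formic acid to a carbonyl group, drawn as one step, 66 steps: -17.7 kcal/mol, 42%; a retro-hetero-Diels-Alder loss of carbon dioxide from a 3,6-dihydro-2-pyranone to a diene, 409 steps: -0.4 kcal/mol, 53%. Eight of ten or more of the steps of this step's class keep within 9 points of its median; allow for as much on a next step of the class; less far the more downhill that next step is.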